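Groups first, reading `C[C:1](/[CH:2]=[C:8](/c1cccnc1)[CH:6]=[CH2:3])=[C:5]=O>>C[C:1]1=[CH:2][C:8](c2cccnc2)=[CH:6][CH2:3][C:5]1=O`: a methyl group sits on C1, a pyridine ring sits on C8, joined through the position meta to its nitrogen, C2 and C6 carry one hydrogen each, and C3 carries two. The step drawn here, read from left to right, is a six-electron ring closure of a dienylketene to a cyclohexa-2,4-dienone. Left side: one open chain, with a ketene made of C1, C5 and the oxygen on C5, a carbon-carbon double bond between C2 and C8, and a vinyl group of C6 and C3 on C8. Right side: one six-membered carbocyclic ketone with two carbon-carbon double bonds in the ring. One bond is new on the product side: C5-C3 forms, joining the ketene carbon to the methylene end of the vinyl group, and this closes the ring. No pair of atoms loses its bond as drawn. C5-C1 drops to a single bond, C1-C2 rises to a double bond, C2-C8 drops to a single bond, C8-C6 rises to a double bond, and C6-C3 drops to a single bond. In the product, C5 is a ketone carbon; C1, with its methyl group, is its ring neighbour on one side, and C3, now a ring methylene, is its neighbour on the other. Both levels are run on one set of geometries, from B3LYP-D3(BJ)/def2-SVP; the comparison is of electronic energies in the gas phase; a reaction energy is the difference between the minima at the two ends of the path. At M06-2X/def2-TZVP this step's reaction energy is -31.3 kcal/mol; at ωB97M-V/def2-TZVP it is -33.3 kcal/mol; that is a shift of -2.0 kcal/mol. Among the 67 steps counted for this class, the shift has its median at -2.0 kcal/mol; -2.4 kcal/mol to -1.8 kcal/mol holds eight of ten; this step, one of those counted, lies inside that span. As to a further step of the class, take 2.0 kcal/mol off the value at M06-2X/def2-TZVP, and the result estimates its reaction energy at ωB97M-V/def2-TZVP, allowing 0.4 kcal/mol, that span's farthest reach from its median; the margin tells how well the one level can stand in for the other in this class, not how accurate either is. Worked on this step, -31.3 kcal/mol less 2.0 kcal/mol makes -33.3 kcal/mol: the value at ωB97M-V/def2-TZVP, to the tenth.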